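`CC(C)(C)[N:2]=[N+:6]=[N-:7].C[C:9]#[C:3]Br`

Five atoms make up the ring in which the bonds change at the saddle point: N2, N6 and N7 of the azide, C9 and C3 of the alkyne. The azide `CC(C)(C)[N:2]=[N+:6]=[N-:7]` carries its tert-butyl group on N2, and N7 is the free end of the three-nitrogen chain. The alkyne `C[C:9]#[C:3]Br` carries a methyl group on C9 and a bromine atom on C3. With labels the step is `CC(C)(C)[N:2]=[N+:6]=[N-:7].C[C:9]#[C:3]Br>>CC(C)(C)[n:2]1[n:6][n:7][c:9](C)[c:3]1Br`. Two bonds form: N2-C3 closes between the substituted nitrogen and the brominated carbon, and N7-C9 closes between the terminal nitrogen and the methyl-bearing carbon. N6 is bonded to both of its nitrogen neighbours on either side of the arrow. In the product `Cc1nnn(C(C)(C)C)c1Br` the tert-butyl group and the bromine atom stand on neighbouring ring atoms, and the methyl group stands next to the bromine-bearing carbon.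

The saddle point and the minima on both sides were optimised at B3LYP-D3(BJ)/def2-SVP; each of the four further levels is a single point on those structures. How high is the barrier of this step, and by how much does the number differ when the level is exchanged? How does the reaction energy come out at each of these levels? A convention is needed for all that comes next: unless something else is named, an energy here is an electronic energy at B3LYP-D3(BJ)/def2-SVP in the gas phase, and a barrier is counted from the separated molecules.

The shifts come before the barriers, one level after another. In the calculation, going from B3LYP-D3(BJ)/def2-SVP to M06-2X/6-31G(d)//B3LYP-D3(BJ)/def2-SVP, in electronic energy in the gas phase, raises the barrier, counted from the separated molecules, by 4.6 kcal/mol. For the next level, going from B3LYP-D3(BJ)/def2-SVP to PBE0-D3(BJ)/def2-TZVP//B3LYP-D3(BJ)/def2-SVP, in electronic energy in the gas phase, raises the barrier, counted from the separated molecules, by 3.5 kcal/mol. The remaining two levels differ from each other in basis set alone. With the first of them, going from B3LYP-D3(BJ)/def2-SVP to ωB97X-D/def2-SVP//B3LYP-D3(BJ)/def2-SVP, in electronic energy in the gas phase, raises the barrier, counted from the separated molecules, by 4.6 kcal/mol. With the second, going from B3LYP-D3(BJ)/def2-SVP to ωB97X-D/def2-TZVP//B3LYP-D3(BJ)/def2-SVP, in electronic energy in the gas phase, raises the barrier, counted from the separated molecules, by 8.4 kcal/mol.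

The barriers themselves stand in the same order of levels: keeping the structures of the saddle point and of the minima on both sides as B3LYP-D3(BJ)/def2-SVP gave them, the barrier in electronic energy above the separated molecules in the gas phase is 16.3 kcal/mol at B3LYP-D3(BJ)/def2-SVP, 20.9 kcal/mol at M06-2X/6-31G(d), 19.8 kcal/mol at PBE0-D3(BJ)/def2-TZVP, 20.9 kcal/mol at ωB97X-D/def2-SVP and 24.7 kcal/mol at ωB97X-D/def2-TZVP.

The reaction energies take the same order again. The geometry's own level yields a -73.3 kcal/mol reaction energy in electronic energy between the separate, relaxed molecules of the two sides at B3LYP-D3(BJ)/def2-SVP in the gas phase. The first single point has a -77.9 kcal/mol reaction energy in electronic energy between the separate, relaxed molecules of the two sides at M06-2X/6-31G(d)//B3LYP-D3(BJ)/def2-SVP in the gas phase. Next comes a -75.7 kcal/mol reaction energy in electronic energy between the separate, relaxed molecules of the two sides at PBE0-D3(BJ)/def2-TZVP//B3LYP-D3(BJ)/def2-SVP in the gas phase. The fourth level returns a -79.1 kcal/mol reaction energy in electronic energy between the separate, relaxed molecules of the two sides at ωB97X-D/def2-SVP//B3LYP-D3(BJ)/def2-SVP in the gas phase. The series closes with a -71.5 kcal/mol reaction energy in electronic energy between the separate, relaxed molecules of the two sides at ωB97X-D/def2-TZVP//B3LYP-D3(BJ)/def2-SVP in the gas phase.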